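Note to self: how high is the barrier of this step, and what do the two reacting bonds look like at the saddle point?

The step as drawn: `c1ccc2c(c1)c(C[N:1](C)CCCC#CC(C)(C)C)ccc2.[CH3:3][Br:6]>>CC(C#CCCC[N+:1](Cc1c2ccccc2ccc1)([CH3:3])C)(C)C.[Br-:6]`

The drawing shows a displacement of halide from an alkyl halide by a tertiary amine.

Read the structures carefully. N1 is neutral on the left and carries three carbon groups: a methyl group, a naphthylmethyl group, and a chain of three methylene groups ending at an alkyne, whose other carbon bears a tert-butyl group. C3 is the carbon of the bromomethane, with three hydrogens and Br6 on it. On the right, N1 has four carbon groups and a formal positive charge, and Br6 stands alone as bromide. So one bond forms, N1-C3, and one breaks, C3-Br6. The alkyne and the naphthalene rings appear in neither change.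

That leaves three things to ask. How long are the two bonds at the saddle point? How far has each one changed there? Do N1, C3 and Br6 stand in line?

Two reference lengths help here. On one side, the bromomethane has C3-Br6 at 1.94 Å at the reactant end of the path. On the other, the cation has N1-C3 measuring 1.50 Å at the product end.

Now the saddle point itself, which shows lengths of 1.97 Å for N1-C3 and 2.47 Å for C3-Br6 at the transition state. The three atoms in question give N1-C3-Br6 at 176° at the saddle.

A note on terms: charges and Wiberg bond orders were taken from GFN2-xTB. The two bonds come out as N1-C3 with a bond order of 0.38 at the saddle point and C3-Br6 with a bond order of 0.56.

Which partner gives up charge, and which takes it up? In the calculation, the substrate has given up charge at the transition state, and the bromomethane has taken up charge at the saddle point.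

Last question, the height. For the energies: barriers start from the two partners' complex, in gas-phase electronic energy, except where stated. The source of the energies and geometries is OrbMol v2, which is a neural network potential.

The step comes out with a barrier of 26.7 kcal/mol. The path was followed from one initial conformer. The potential was trained to match ωB97M-V/def2-TZVPD.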